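Start with what the drawing shows. The reactant `C[c:3]1[n:4][n:5][n:9](C2CCCC2)[n:2]1` is a five-membered ring of four nitrogens and one carbon: C3 carries a methyl group, N2, N4 and N5 carry nothing, and N9 carries the cyclopentyl group. Its partner `C[c:3]1[n:4][n:5][n:9](-c2ccccc2Cl)[n:2]1` has a 2-chlorophenyl group on N9 and is otherwise the same molecule. Two bonds break: C3-N4 and N9-N5. N4 and N5 leave as `N#N`, and what remains is the open chain `C[C:3]#[N+:2][N-:9]C1CCCC1` or, in the other member, `C[C:3]#[N+:2][N-:9]c1ccccc1Cl`. The change sits directly on N9, an atom that loses a bond, while the methyl group on C3 is common to both members.

What should such a change do? The forecaster reasoned that N9 would take up negative charge as the ring falls open. It expected the 2-chlorophenyl ring to accept and spread that charge, with the chlorine helping. The forecaster thought the cyclopentyl group would offer nothing of the kind. It concluded that the 2-chlorophenyl member would lose dinitrogen over the lower barrier, and that the twist imposed by the ortho chlorine would temper the gap.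

The level is ωB97M-V/def2-TZVP//B3LYP-D3(BJ)/def2-SVP in the gas phase and the energies are given in electronic energy, unless something else is named; a barrier is counted from the minimum at the reactant end of the path. The blind forecast that the 2-chlorophenyl member would have the lower barrier holds: the barrier in electronic energy above the minimum at the reactant end of the path at ωB97M-V/def2-TZVP//B3LYP-D3(BJ)/def2-SVP in the gas phase for the 2-chlorophenyl member, 44.7 kcal/mol, is lower than that for the cyclopentyl member, 51.4 kcal/mol. On the size of the gap, the blind forecast of 3.0 kcal/mol for the gap by which the 2-chlorophenyl member would lie below the other, both barriers taken in electronic energy above the minimum at the reactant end of the path at ωB97M-V/def2-TZVP//B3LYP-D3(BJ)/def2-SVP in the gas phase, came out 3.7 kcal/mol too small. Set side by side, the barrier in electronic energy above the minimum at the reactant end of the path at ωB97M-V/def2-TZVP//B3LYP-D3(BJ)/def2-SVP in the gas phase of the cyclopentyl member lies 6.7 kcal/mol above that of the 2-chlorophenyl member.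

A barrier is one number, and a sceptic wants to see what stands behind it at each saddle point. The group sits on N9, and the bond to ask about next is N9-N5. How stretched is it in each member? N9-N5 at the transition state of the 2-chlorophenyl member, 2.19 Å, is longer than that bond at the transition state of the cyclopentyl member, 2.15 Å. That leaves C3-N4, a bond that touches neither N9 nor its group. C3-N4 at the transition state of the 2-chlorophenyl member, 1.76 Å, is shorter than that bond at the transition state of the cyclopentyl member, 1.82 Å.

By bond order is meant the Wiberg bond order in the IAO basis, by charge the IAO charge, at B3LYP-D3(BJ)/def2-SVP. Where on its path does each saddle point stand? The transition state is late in both members.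

And what charge sits on the reacting atoms of each member? Start at N9, the atom that bears the group: the charge on N9 at the transition state of the 2-chlorophenyl member, -0.18 e, and that at the transition state of the cyclopentyl member, -0.19 e, are about the same. The question then moves to N5, the other end of that breaking bond. The charge on N5 at the transition state of the 2-chlorophenyl member, -0.04 e, is more positive than that at the transition state of the cyclopentyl member, -0.07 e. N4 shows a charge of -0.05 e on N4 at the transition state of the 2-chlorophenyl member, beside a charge of -0.07 e on N4 at the transition state of the cyclopentyl member. At C3, the charge on C3 at the transition state of the cyclopentyl member, 0.10 e, is more negative than that at the transition state of the 2-chlorophenyl member, 0.13 e.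

Where does each path end? The reaction energy in electronic energy between the minima at the two ends of the path at ωB97M-V/def2-TZVP//B3LYP-D3(BJ)/def2-SVP in the gas phase for the 2-chlorophenyl member, 18.1 kcal/mol, is lower than that for the cyclopentyl member, 26.3 kcal/mol.

One check remains: is each barrier tied to a single method? The cyclopentyl member has a barrier of 44.4 kcal/mol in electronic energy above the minimum at the reactant end of the path at B3LYP-D3(BJ)/def2-SVP in the gas phase for the cyclopentyl member. The 2-chlorophenyl member has a barrier of 35.5 kcal/mol in electronic energy above the minimum at the reactant end of the path at B3LYP-D3(BJ)/def2-SVP in the gas phase for the 2-chlorophenyl member.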